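`CC(C)(C)[C@@H:9]1[CH:4]=[CH:3][CH2:5][N:8]=[N:7]1>>CC(C)(C)/[CH:9]=[CH:4]/[CH:3]=[CH2:5].[N:8]#[N:7]`

`c1cc([C@H:9]2[CH:4]=[CH:3][CH2:5][N:8]=[N:7]2)co1>>c1cc(/[CH:9]=[CH:4]/[CH:3]=[CH2:5])co1.[N:7]#[N:8]`

One class holds both reactions shown: taken from left to right as drawn, either one is a retro-Diels-Alder loss of dinitrogen from a 3,6-dihydropyridazine to a diene.

The single change between the two structures is the group on C9: a tert-butyl group in the tert-butyl member, a 3-furyl group in the 3-furyl member. Everything else in the drawing of the two reactions is the same, so I only need to write it out once. Each left-hand side is one molecule with a six-membered ring. Walking round that ring: C9, C4, C3, C5, N8, N7, then back to C9, with double bonds at C4-C3 and N8-N7. Each right-hand side is two separate molecules: dinitrogen, made of N7 and N8, and an open diene chain running C9, C4, C3, C5, with double bonds at C9-C4 and C3-C5. Now the bond changes, the same in both members. Two bonds break, C9-N7 and C5-N8, and these are the only links between the nitrogens and the carbons. C4-C3 drops to a single bond. C9-C4 and C3-C5 each rise to a double bond. N8-N7 rises from a double to a triple bond. Where the group sits: directly on C9, an atom whose bonds change, on both sides. On the left-hand side C9 carries it beside N7 and C4; on the right-hand side it stands at the C9 end of the diene chain, on the C9-C4 double bond.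

The same structures, optimised at B3LYP-D3(BJ)/def2-SVP, are used for both kinds of energy, and the harmonic frequencies come from that level; a difference of 1.0 kcal/mol or less is too close to call; above that, the lower reaction energy is the more negative or less positive one; right-hand side less left-hand side, taken between the separate, relaxed molecules of the two sides: that is either member's reaction energy; neither the level nor the medium changes: each number is a reaction energy at B3LYP-D3(BJ)/def2-SVP in the gas phase; free energy is meant at 298.15 K, with each molecule as an ideal gas at 1 atm; both reactions split one molecule into two; the entropy gained with the new free motion enters only the free energy, with a minus sign.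

The reaction energies in electronic energy are -32.0 kcal/mol (the tert-butyl member) and -39.1 kcal/mol (the 3-furyl member): a difference of 7.1 kcal/mol, and the 3-furyl member lies lower.

Taken in free energy, the reaction energy is -47.3 kcal/mol in the tert-butyl member's case and -54.0 kcal/mol in the 3-furyl member's: the 3-furyl member is lower in reaction energy by 6.7 kcal/mol.

The difference, the 3-furyl member's reaction energy less the tert-butyl member's, is what a formal exchange would cost or give: the 3-furyl member's reaction forwards together with the tert-butyl member's backwards.

From electronic energy to free energy, -15.3 kcal/mol is the shift of the tert-butyl member's reaction energy and -14.9 kcal/mol that of the 3-furyl member's; the difference between the two changes by 0.4 kcal/mol, from -7.1 kcal/mol to -6.7 kcal/mol.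

In this class, where 315 pairs of 253 reactions are counted, this change of the kind of energy shifts a reaction energy by 14.8 kcal/mol and the difference within a pair by 0.4 kcal/mol, median sizes; in eight pairs out of ten the difference changes by at most 0.8 kcal/mol; a lower member can be named in electronic energy in 240 pairs: in free energy the same member is lower in 216, the other in none, and the call is too close in 24; that count includes this pair.

For one more pair from the class, take the difference in free energy to be its value in electronic energy: within 0.8 kcal/mol of that value eight times out of ten; in 216 of the 240 ranked pairs the lower member stays the same; for a single reaction energy the median shift is 14.8 kcal/mol, two times the difference's 0.4 kcal/mol or more; the counts compare one setting with the other and give no verdict on the harmonic treatment.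

The rule, applied to this pair, misses by 0.4 kcal/mol, within the 0.8 kcal/mol allowed; the 3-furyl member stays the lower member, in electronic energy and in free energy.

How often such an estimate holds was counted on some computed cases of the class; for further cases it may hold less often.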